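`C/[N+:3]([CH2-:5])=[CH:9]/[C:8](C)=O.C/[CH:7]=[CH:2]/OC(F)(F)F`

Look first at what hangs on the reacting atoms in `CC/[CH:9]=[N+:3](/C)[CH2-:5].C/[CH:7]=[CH:2]/OC(F)(F)F>>CC[C@@H:9]1[N:3](C)[CH2:5][C@H:7](C)[C@H:2]1OC(F)(F)F`. The ylide `[CH2-:5]/[N+:3](C)=[CH:9]\CC` has a bare methylene end at C5, a methyl group on the central nitrogen N3 and an ethyl group on C9. The alkene `C/[CH:7]=[CH:2]/OC(F)(F)F` has a methyl group on C7 and a trifluoromethoxy group on C2. Two bonds form, C9-C2 and C5-C7, and the product is a ring of five atoms: N3, C5, C7, C2 and C9.

The alkene is the same in all four members, and C5 and N3 keep their groups. Only the group on C9 changes, and C9 is itself one of the carbons that takes a new bond. The change therefore sits directly on a reacting atom. The methyl member `[CH2-:5]/[N+:3](C)=[CH:9]\C` and the ethyl member both have a saturated carbon on C9. The other two have a double bond right next to C9: a carbon-carbon double bond in the vinyl member `C=C/C=[N+](\[CH2-])C`, and a carbon-oxygen double bond at C8 in the acetyl member `[CH2-]/[N+](C)=C\C(C)=O`. That gives two pairs on paper, plain alkyl groups and groups with a double bond beside the ylide.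

The forecaster reasoned that the methyl and ethyl ylides would bend easily toward the alkene and pay little for it. Methyl should be the easiest because it is the smallest group at the forming C9-C2 bond. Ethyl should sit slightly above it, with almost the same electronics but a little more size for the transition state to accommodate. The forecaster thought that the acetyl group would stabilise the ylide and make it dearer to bend. It reasoned that the same group would also pull the ylide's empty orbital down and improve the match with the ether, and that this would keep the barrier above the alkyl cases but not far above. Vinyl should stabilise the ylide nearly as much as acetyl, yet it would pull the empty orbital down far less. The forecaster concluded that the vinyl member would end up with the highest barrier.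

Now to the numbers. What follows is electronic energy at ωB97M-V/def2-TZVP on geometries from B3LYP-D3(BJ)/def2-SVP in the gas phase, with each barrier counted from the separated molecules, wherever nothing else is named. The blind forecast that the barriers would rise in the order the methyl member, the ethyl member, the acetyl member and the vinyl member does not hold: in rising order of the barrier in electronic energy above the separated molecules at ωB97M-V/def2-TZVP//B3LYP-D3(BJ)/def2-SVP in the gas phase: the ethyl member, 0.7 kcal/mol, and the methyl member, 0.7 kcal/mol, and the vinyl member, 1.0 kcal/mol, about the same; the acetyl member, 5.0 kcal/mol. Put as one figure, that is a range of 4.3 kcal/mol between the lowest and the highest value of the barrier in electronic energy above the separated molecules at ωB97M-V/def2-TZVP//B3LYP-D3(BJ)/def2-SVP in the gas phase in the series.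

Anyone planning a ring closure asks next what each member gives back once the ring is shut. For the finished rings, in rising order of the reaction energy in electronic energy between the separate, relaxed molecules of the two sides at ωB97M-V/def2-TZVP//B3LYP-D3(BJ)/def2-SVP in the gas phase: the ethyl member, -74.9 kcal/mol, and the methyl member, -74.4 kcal/mol, about the same; the vinyl member, -69.7 kcal/mol; the acetyl member, -56.6 kcal/mol.

Then back to the crossing point itself, where two terms need pinning down: by bond order is meant the Wiberg bond order in the IAO basis, by charge the IAO charge, at B3LYP-D3(BJ)/def2-SVP. The transition state is early in all four members. How far have the two new bonds come by then? The two forming bonds have made 22% of their change in bond order on average at the transition state of the ethyl member, and the two forming bonds have made 24% of their change in bond order on average at the transition state of the methyl member. The two forming bonds have made 27% of their change in bond order on average at the transition state of the vinyl member, and the two forming bonds have made 31% of their change in bond order on average at the transition state of the acetyl member.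

How evenly do the two new bonds grow? In rising order of the synchronicity at the transition state: the acetyl member, 0.78; the vinyl member, 0.90; the ethyl member, 0.99, and the methyl member, 1.00, about the same. Within the alkyl pair, at the transition state of the ethyl member, C9-C2 and C5-C7 are about equally far along, and at the transition state of the methyl member, C9-C2 and C5-C7 are about equally far along.

Last comes where the charge sits in each member. On the bare methylene end, in rising order of the charge on C5 at the transition state: the ethyl member, -0.32 e, and the methyl member, -0.32 e, about the same; the vinyl member, -0.27 e; the acetyl member, -0.20 e. At the carbon with the varying group, in rising order of the charge on C9 at the transition state: the acetyl member, -0.18 e; the ethyl member, -0.11 e, and the methyl member, -0.10 e, and the vinyl member, -0.10 e, about the same. On the alkene carbon that meets C9, in rising order of the charge on C2 at the transition state: the ethyl member, -0.02 e, and the methyl member, -0.02 e, and the vinyl member, -0.02 e, about the same; the acetyl member, 0.01 e.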